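`C[C:8](=[S:6])[O:5][c:9]1cccc(-c2cccc(F)c2)c1`

C9-S6 has to be made and C9-O5 has to be broken, and you can read both off the reaction as drawn: `C[C:8](=[S:6])[O:5][c:9]1cccc(-c2cccc(F)c2)c1>>C[C:8]([S:6][c:9]1cccc(-c2cccc(F)c2)c1)=[O:5]`. As drawn, from left to right, this step is a 1,3 shift of an aryl group from oxygen to sulfur in O-aryl thiono compounds.

What are you looking at on the left? The molecule is `C[C:8](=[S:6])[O:5][c:9]1cccc(-c2cccc(F)c2)c1`, and you can start at C8. That carbon carries a methyl group, a double bond to S6 and a single bond to O5. S6 has no other neighbour. O5 is the bridge, joining C8 to C9, and C9 is a carbon of a benzene ring.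

What else sits on that ring? You find one substituent, a fluorophenyl group, and it stands meta to C9. The second benzene ring is joined to the first by a single bond and carries a fluorine atom meta to that link. And what sits at the reacting ring carbon itself? C9 carries O5 and its two ring neighbours, and each of those neighbours bears a hydrogen.

Now look at the right, at `C[C:8](=[O:5])[S:6][c:9]1cccc(-c2cccc(F)c2)c1`. The new bond is C9-S6, and C9 bears sulfur where it bore oxygen. O5-C8 rises to a double bond, and C8-S6 drops to a single bond. S6 is now the bridge between C8 and C9, while O5 is bound to C8 alone.

Geometries from B3LYP-D3(BJ)/def2-SVP; on them electronic energies in the gas phase, barriers from the reactant at its lowest located minimum. From M06-2X/def2-TZVP to ωB97M-V/def2-TZVP this step's barrier goes from 46.4 kcal/mol to 43.6 kcal/mol: by -2.8 kcal/mol. In its class, 253 steps computed alike, the same change comes to -2.6 kcal/mol in the median and to between -2.8 kcal/mol and -2.4 kcal/mol in eight of ten: this step lies at the lower edge of that span. The ωB97M-V/def2-TZVP barrier of a next step computed alike is estimated from its M06-2X/def2-TZVP barrier by adding the class's median, and 0.2 kcal/mol is the allowance: eight of ten or more of the counted steps lay inside. If nothing is added, this step's barrier at M06-2X/def2-TZVP is 2.8 kcal/mol off the one at ωB97M-V/def2-TZVP; adding the median gives 43.8 kcal/mol and leaves 0.2 kcal/mol: within the allowance. This step belongs to the 253 steps counted.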